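Which bonds have to be made in `CC[CH:6]=[C:2]=O.CC[CH:4]=[C:7]=O>>CC[C@H:6]1[C:2](=O)[C@H:4](CC)[C:7]1=O`? Two new ones: C6-C7 forms, and C2-C4 forms. And which have to go? Nothing breaks outright here. C6-C2 drops to a single bond, and C4-C7 drops to a single bond, so each of them stays as a link in the final skeleton.

Now look at what you start from. It is one molecule taken twice, `CCC=C=O`, and the labels tell the two copies apart. In the copy `CC[CH:6]=[C:2]=O`, C6 carries the ethyl group and one hydrogen, and it is double-bonded to C2, which in turn is double-bonded to oxygen. In the copy `CC[CH:4]=[C:7]=O`, C4 plays the part of C6, and C7 plays the part of C2. Each copy thus holds a chain of three atoms joined by two double bonds in a row.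

What joins what? C6 is an ethyl-bearing carbon, and it bonds to C7, an oxygen-bearing carbon of the other copy. C4 is an ethyl-bearing carbon, and it bonds to C2, an oxygen-bearing carbon. Walk around the result as drawn and you pass C6, C2, C4 and C7, then come back to C6. The product `CC[C@H]1C(=O)[C@H](CC)C1=O` holds a four-membered ring of carbon atoms with two ketone groups, and an ethyl-bearing carbon stands between them on either side.

What does each atom end up with? Count at C2: it starts with two double bonds and ends with one double bond to oxygen and two single bonds, to C6 and C4. C7 does likewise, with single bonds to C4 and C6. C6 starts with one double bond and ends with four single bonds, to C2, C7, the ethyl group and its hydrogen. C4 ends the same way, with C2 and C7 as its ring neighbours. Both C6 and C4 are drawn as stereocentres.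

How high is the barrier to all of this?

No structure was relaxed in a solvent: each number there rests on single points at the gas-phase geometries and is set against the gas phase; energies are electronic, at B3LYP-D3(BJ)/def2-SVP, the barrier counted from the complex of the two partners; 0.5 kcal/mol or less counts as about the same. For this step the calculation gives a barrier of 17.8 kcal/mol in the gas phase. With the conductor-like model, acetonitrile lowers the barrier by 6.7 kcal/mol; toluene lowers it by 3.6 kcal/mol. With SMD, acetonitrile lowers the barrier by 7.1 kcal/mol; toluene lowers it by 3.2 kcal/mol. Which of the two continuum models is used, the conductor-like one or SMD, moves the barrier by no more than 0.5 kcal/mol for either solvent. Charges are IAO charges. The labelled atoms are C6 and C4, the ethyl-bearing carbons, and C2 and C7, the oxygen-bearing carbons; at them C6-C7 and C2-C4 form as new bonds, and C6-C2 and C4-C7 each drop to a single bond. Signs aside, the labelled atoms bear 0.22 e less charge at the transition state than at the reactant end of the path. Take 100 steps computed alike whose labelled atoms bear over 0.10 e less charge, signs aside, at the transition state: acetonitrile in the conductor-like model lowers the barrier in 31 of them, leaves it about the same in 36 and raises it in 33; this step is among the 31 with the lower barrier; in SMD acetonitrile lowers this step's barrier.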